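The ring of atoms in which the bonds change has six members at the saddle point of this step: `C[CH2:1][C@H:7](C(F)(F)F)[O:8][CH:5]=[O:3]>>C/[CH:1]=[CH:7]\C(F)(F)F.[O:8]=[CH:5][OH:3]`.

The step drawn here, read from left to right, is an ester pyrolysis (syn elimination of an acid from a carboxylic or carbonic ester).

What is the starting molecule? The formate ester `C[CH2:1][C@@H:7]([O:8][CH:5]=[O:3])C(F)(F)F` is built on a secondary alcohol. Its chain runs from a methyl group through the methylene carbon C1 to C7, a stereocentre that bears one hydrogen, the trifluoromethyl group and the ester oxygen O8. O8 is joined to C5, the formyl carbon, which bears its own hydrogen and the carbonyl oxygen O3. C1 bears two hydrogens, and H1 is one of them.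

Which atoms make up the ring? At the saddle point the six reacting atoms, taken in turn, are H1, C1, C7, O8, C5 and O3, and O3 stands next to H1 to close the ring.

Which bonds break? There are two: H1-C1 breaks, and C7-O8 breaks. The alkyl part and the formyl part of the ester are no longer joined.

Which bond forms? There is one: H1-O3 forms, on the oxygen that was the carbonyl oxygen of the ester.

What becomes of the bonds that remain? C1-C7 rises to a double bond. O8-C5 rises to a double bond, and C5-O3 drops to a single bond. The two oxygens on C5 trade roles: O8 is the carbonyl oxygen of formic acid, `[O:8]=[CH:5][OH:3]`, and O3 is its hydroxyl oxygen.

What is new in the alkene `C/[CH:1]=[CH:7]\C(F)(F)F`? C1 bears the methyl group and one hydrogen, C7 bears the trifluoromethyl group and one hydrogen, and the structure is drawn with these two groups on the same side of the double bond.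

Both barriers count from the reactant at its lowest located minimum, at B3LYP-D3(BJ)/def2-SVP in the gas phase, with geometries and harmonic frequencies of that level; in this class one molecule passes through the saddle point.

Added here is the change in zero-point energy, the energy that a molecule's vibrations keep even at absolute zero.

52.4 kcal/mol in electronic energy, 47.8 kcal/mol with zero-point energy: a correction of -4.6 kcal/mol.

208 reactions counted for the class: a median correction of -4.7 kcal/mol, four in five between -5.1 kcal/mol and -4.2 kcal/mol.

Taking 4.7 kcal/mol off the electronic barrier of each of these reactions gave the one with zero-point energy to within 0.5 kcal/mol in at least four cases in five: the margin to keep.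

Here: 52.4 kcal/mol less 4.7 kcal/mol leaves 47.7 kcal/mol, against 47.8 kcal/mol computed: 0.1 kcal/mol apart, inside the margin.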